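`C[C@H:3]1[CH:8]=[C:6](C2CCC2)[CH2:4][S:1]1(=O)=O>>C/[CH:3]=[CH:8]/[C:6](C1CCC1)=[CH2:4].O=[S:1]=O`

`C[Si](C)(C)[C:6]1=[CH:8][C@@H:3](C)[S:1](=O)(=O)[CH2:4]1>>C[Si](C)(C)[C:6](/[CH:8]=[CH:3]/C)=[CH2:4].O=[S:1]=O`

The two reactions drawn here belong to one class: read from left to right, each is a cheletropic loss of sulfur dioxide from a 3-sulfolene to a diene.

Single change between the two: the group on C6, cyclobutyl in the cyclobutyl member, trimethylsilyl in the trimethylsilyl member. Cyclobutyl joins C6 through a ring carbon, trimethylsilyl through silicon. Each reactant is a five-membered ring with a sulfone sulfur in it. Going round: S1, C3, C8, C6, C4, back to S1. S1 carries two oxo oxygens, C3 carries a methyl group, C4 is a methylene, and C8 and C6 share the ring double bond.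

In both members, C3-S1 and C4-S1 break, so S1 leaves the carbon skeleton, and no new bond forms between atoms that were apart. C3-C8 rises to a double bond, C6-C4 rises to a double bond, and C8-C6 drops to a single bond. Where the group sits: C6 has no bond to S1, so the group is on neither carbon whose bond to sulfur breaks. C6 is bonded directly to C4, which puts the group next to an atom of the C4-S1 bond.

Products: sulfur dioxide, holding S1 and its two oxygens, and an open-chain diene running C3, C8, C6, C4, with the methyl group still on C3, the varied group still on C6, and C4 as a methylene end. The C3-C8 double bond is drawn trans.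

No structure is optimised anew for either level: the geometries are those of B3LYP-D3(BJ)/def2-SVP; a gap is called only where it is larger than 1.0 kcal/mol; all barriers here are electronic energies in the gas phase; both members' barriers are counted from the reactant at its lowest located minimum. The cyclobutyl member's barrier stands at 19.7 kcal/mol and the trimethylsilyl member's at 18.8 kcal/mol at B3LYP-D3(BJ)/def2-SVP: 0.9 kcal/mol apart, and so too close to call. The cyclobutyl member comes to a barrier of 34.5 kcal/mol at ωB97M-V/def2-TZVP, the trimethylsilyl member to one of 33.2 kcal/mol; the trimethylsilyl member's is the lower by 1.3 kcal/mol. Set against B3LYP-D3(BJ)/def2-SVP, ωB97M-V/def2-TZVP moves the cyclobutyl member's barrier by +14.8 kcal/mol and the trimethylsilyl member's by +14.4 kcal/mol; taken as the trimethylsilyl member's barrier less the cyclobutyl member's, the gap is -0.9 kcal/mol at B3LYP-D3(BJ)/def2-SVP and -1.3 kcal/mol at ωB97M-V/def2-TZVP, a move of 0.4 kcal/mol. Over 397 counted pairs, made of 293 reactions of this class, 13.9 kcal/mol is the median size of a barrier's move and 0.6 kcal/mol that of a gap's; eight of ten gaps move by 1.1 kcal/mol or less; of the 225 pairs whose gap is called at B3LYP-D3(BJ)/def2-SVP, the order at ωB97M-V/def2-TZVP is the same in 188, the reverse in none and too close to call in 37; this pair is one of those counted. Should a further pair of this class come up, take the gap at B3LYP-D3(BJ)/def2-SVP as the estimate of the gap at ωB97M-V/def2-TZVP, usually to within 1.1 kcal/mol; against a gap's 0.6 kcal/mol, a barrier's own median move is 13.9 kcal/mol: twice as much or more; these numbers leave aside how near either level comes to the truth. Here the gap moves by 0.4 kcal/mol, which is within the allowance of 1.1 kcal/mol; the order of the two is too close to call at B3LYP-D3(BJ)/def2-SVP and called at ωB97M-V/def2-TZVP, with the trimethylsilyl member the lower.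

How often such an estimate holds was counted on some computed cases of the class; for further cases it may hold less often.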